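In `N#Cc1ccc(-c2cccc[c:2]2[N+:7]#[C-:4])cc1>>N#Cc1ccc(-c2cccc[c:2]2[C:4]#[N:7])cc1` the left-hand structure carries an isocyano group on the ring carbon C2. N7 is the atom bonded to C2, and C4 is the terminal carbon, joined to N7 by a triple bond; as drawn, N7 bears a formal plus charge and C4 a formal minus charge. One ring neighbour of C2 bears a hydrogen. The other ring neighbour bears a second benzene ring through a single carbon-carbon bond, and that second ring has a cyano group para to the link.

What changes between the two ends? In the right-hand structure C2 is bonded to C4, and N7 is the terminal atom. C2-C4 forms and C2-N7 breaks. C4 and N7 stay joined by a triple bond on both sides, and the formal charges are gone from the drawing. The group keeps its two atoms and swaps the one attached to the ring.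

Does anything else in the molecule change? The link between the rings, the ring hydrogens and the cyano group on the second ring are drawn alike on both sides. No atom enters or leaves, so the two structures are isomers, and the right-hand one carries two cyano groups, one on each ring. C2 keeps its two ring bonds and exchanges a nitrogen partner for a carbon partner.

What does it cost to pass from the isocyano compound to the dinitrile through one saddle point?

No structure was relaxed in a solvent: each number there rests on single points at the gas-phase geometries and is set against the gas phase; energies are electronic, at B3LYP-D3(BJ)/def2-SVP, the barrier counted from the minimum at the reactant end of the path; 0.5 kcal/mol or less counts as about the same. For the exchange at C2 the calculation finds a barrier of 42.1 kcal/mol in the gas phase. This saddle point stands between the minimum with N7 on the ring and the minimum with C4 on the ring.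

In the conductor-like model acetonitrile raises the barrier by 0.8 kcal/mol and toluene raises it by 0.5 kcal/mol: the second counts as about the same as in the gas phase. In SMD acetonitrile raises the barrier by 0.2 kcal/mol and toluene raises it by 0.1 kcal/mol: both count as about the same as in the gas phase. For acetonitrile SMD leaves the barrier 0.6 kcal/mol below the conductor-like model's, the larger of the two gaps between the models.

What happens at the atoms that carry the exchange? By charge is meant the IAO charge. The labelled atoms are the ring carbon C2 and the two atoms of the isocyano group, N7 and C4, and at them C2-C4 forms and C2-N7 breaks. Signs aside, the labelled atoms bear about as much charge at the transition state as at the reactant end of the path. Take 100 steps computed alike whose labelled atoms bear about as much charge, signs aside, at the transition state: acetonitrile in the conductor-like model lowers the barrier in 48 of them, leaves it about the same in 35 and raises it in 17; this step is among the 17 with the higher barrier; in SMD acetonitrile leaves this step's barrier about the same.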